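`N#C[C:4]#[N+:5][O-:3].COC(=O)[C:1](OC(C)=O)=[CH2:9]`

Two bonds have to be made: C4-C1 forms and O3-C9 forms. No bond is broken outright. The partners are `N#C[C:4]#[N+:5][O-:3]` and `COC(=O)[C:1](OC(C)=O)=[CH2:9]`, and the product is `COC(=O)[C@@:1]1(OC(C)=O)[C:4](C#N)=[N:5][O:3][CH2:9]1`.

What do the drawn structures say about the remaining bonds? In the first partner C4 carries a cyano group and is triply bonded to N5, which bears a formal positive charge; O3 sits on N5 with a formal negative charge. In the second partner C1 holds both the methyl ester group and the acetoxy group, and C9 is the methylene end of the double bond. In the product C4-N5 is drawn as a double bond and C1-C9 drops to a single bond. The formal charges on N5 and O3 are gone. The product contains a ring of five atoms: C1, C4, N5, O3 and C9.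

Three things are open. Where on the path does the transition state lie? How high is it? And how do the two new bonds stand relative to each other when it is reached?

Some conventions are needed for the answers. For the bonds, the bond orders are of Wiberg's kind, in the IAO basis and the charges are IAO charges. For the energies, what follows is electronic energy at B3LYP-D3(BJ)/def2-SVP in the gas phase wherever nothing else is named, with each barrier counted from the complex of the two partners.

Where do the four atoms of the two new bonds stand near the reactant end? In the calculation, at 5% of the stretch of the path in which the bonds change the electronic energy at B3LYP-D3(BJ)/def2-SVP in the gas phase is 12.4 kcal/mol above the complex of the two partners, with C4-C1 at 2.55 Å (bond order 0.05), O3-C9 at 2.48 Å (0.07).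

The next thing to look for is the top of the path. Its position is settled plainly: the transition state comes at 35% of the stretch of the path in which the bonds change. There the reacting atoms form a ring of five atoms, and the carbonyl group of the methyl ester is s-cis to the reacting C1-C9 double bond. What do the two contacts look like at that place? The optimised path shows that at 35% of the stretch of the path in which the bonds change the electronic energy at B3LYP-D3(BJ)/def2-SVP in the gas phase is 18.4 kcal/mol above the complex of the two partners, with C4-C1 at 2.23 Å (bond order 0.27), O3-C9 at 2.23 Å (0.26).

How is that position to be judged? Judged by how far the bond changes have come, the transition state is early.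

How do the two new bonds compare there? O3-C9 and C4-C1 are about equally far along at the transition state. Beyond the top, C4-C1 is half changed at 50% of the stretch of the path in which the bonds change, and O3-C9 is half changed at 52% of that stretch. As for the course of the whole change, along the path the bonds change in one stage.

How high is the climb? The path's own top corresponds to a barrier in electronic energy above the complex of the two partners at B3LYP-D3(BJ)/def2-SVP in the gas phase that comes to 18.4 kcal/mol. A single-point energy on the same geometries yields a barrier in electronic energy above the complex of the two partners at ωB97M-V/def2-TZVP//B3LYP-D3(BJ)/def2-SVP in the gas phase that comes to 19.1 kcal/mol.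

What remains is the product end, where the ring atoms C1, C4, N5, O3 and C9 are to be looked at once again. Computed for that end, at 99% of the stretch of the path in which the bonds change the electronic energy at B3LYP-D3(BJ)/def2-SVP in the gas phase is 22.7 kcal/mol below the complex of the two partners, with C4-C1 at 1.59 Å (bond order 0.90), O3-C9 at 1.59 Å (0.86).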